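Let us begin with what the forecaster could see: the structures and the two bonds that change. It could see no number from the calculation. On the board we write the step as `CC(C)[N:5](C)[C@@H]1CC[C@H](N2CC[C@H](NC(=O)c3cccc(C(F)(F)F)c3)C2=O)[C@H](NS(C)(=O)=O)C1.[CH3:9][Cl:4]>>CC(C)[N+:5](C)([C@@H]1CC[C@H](N2CC[C@H](NC(=O)c3cccc(C(F)(F)F)c3)C2=O)[C@H](NS(C)(=O)=O)C1)[CH3:9].[Cl-:4]`. In kind, the step is a displacement of halide from an alkyl halide by a tertiary amine. N5 carries an isopropyl group, a methyl group and a carbon of a six-membered ring. C9 is the carbon of the chloromethane, and Cl4 is its chlorine. The N5-C9 bond forms and the C9-Cl4 bond breaks.

The forecaster reasoned that two neutral molecules become an ion pair. It reasoned that the transition state would have to pay for that charge separation almost entirely by itself. The forecaster thought that three alkyl groups should make N5 a fairly good donor. It argued that the isopropyl group and the ring carbon would resist the incoming methyl group. The groups on N5 would have to bend back, and that should add to the cost. The forecaster reasoned that bringing two molecules together would cost free energy on top of the electronic barrier. The forecaster expected C9-Cl4 to be stretched at the saddle point. It expected N5-C9 to be somewhat longer than the final bond. It reasoned that the groups around N5 would keep that bond from shortening further.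

Now we turn to the calculation. The neural network potential OrbMol v2 provided both geometries and energies. Barriers count from the separated molecules, in gas-phase free energy (298 K, 1 atm, low modes treated after Grimme), save where noted.

How high is the climb for the substrate and the chloromethane? This step carries a 37.3 kcal/mol barrier. The blind guess of 36.0 kcal/mol for the barrier ended up 1.3 kcal/mol too low. The barrier comes from a single starting conformer.

Next we sketch the saddle point on the board and mark N5-C9-Cl4 at 173° in the transition state. Then we want to know how far each bond has changed. GFN2-xTB provided both the charges and the Wiberg bond orders. On the sketch we write a bond order of 0.34 for N5-C9 in the transition structure and a bond order of 0.56 for C9-Cl4. We also look at the two partners: the substrate has given up charge at the transition state, and the chloromethane has taken up charge at the saddle point.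

Let us finish with the lengths. On the chlorine side we write C9-Cl4 measuring 1.79 Å at the reactant end of the path and C9-Cl4 measuring 2.26 Å in the transition structure. The forecast of 2.40 Å for C9-Cl4 proved 0.14 Å too long. On the nitrogen side the board carries an N5-C9 separation of 1.50 Å at the end of the path, next to N5-C9 measuring 2.08 Å in the transition state. The forecast of 2.00 Å for N5-C9 was 0.08 Å too short. The potential approximates ωB97M-V/def2-TZVPD.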